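Notes to self on the aziridine opening `C[C:3]#[C:6][C@H:9]1C[NH:7]1>>C[C+:3]=[C:6]=[C-:9]C[NH2:7]`. The forecaster could see the two drawn structures, the list of bonds that change, and the method and medium. It could not see a single number from the calculation: no energy, no length, no bond order.

What the drawing says. In `C[C:3]#[C:6][C@H:9]1C[NH:7]1` the ring carbon C9 carries H9, the alkyne carbon C6 and the ring nitrogen N7. On the way to `C[C+:3]=[C:6]=[C-:9]C[NH2:7]` three things happen at that corner: N7-H9 forms, C9-H9 breaks, C9-N7 breaks. The ring opens, and N7 ends up as a primary amine on the methylene carbon. C9 is drawn with a negative formal charge and C3 with a positive one, with a cumulated chain between them. The reacting atoms H9, C9 and N7 make a three-membered ring at the saddle point.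

The forecast. The forecaster reasoned that the step couples a hydrogen shift from carbon to nitrogen with ring opening. It reasoned that the charge-separated product stands for a divalent carbon spread over the alkyne. Opening the small ring and making a new bond from nitrogen to hydrogen should help, in the forecaster's view. The forecaster thought that the alkyne next to C9 would take up the electron pair left there. Against that, the forecaster held that giving up two bonds at one carbon would be costly. It expected the product to lie high above the reactant. The forecaster argued that the transition state should therefore look like the product, with the ring bond to nitrogen expected to be stretched a long way. The hydrogen was expected to sit close to nitrogen. For the barrier, the forecaster assumed that the reverse step would need some climb of its own, and it guessed the forward barrier by stacking that on the expected reaction energy.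

Now the calculation. The path runs in one stage. The geometry at the saddle point has N7-H9 at 1.23 Å and C9-H9 at 1.35 Å and C9-N7 at 1.83 Å at the transition state. For reference, the calculation gives a C9-N7 distance of 1.48 Å at the reactant end of the path and a C9-H9 distance of 1.10 Å, and the finished amine shows an N7-H9 distance of 1.02 Å at the product end of the path.

Convention for what comes next: charges are IAO charges and bond orders are Wiberg bond orders in the IAO basis, at B3LYP-D3(BJ)/def2-SVP. How far along is each bond? N7-H9 has made 50% of its change in bond order at the transition state. C9-H9 has made 54% of its change in bond order. C9-N7 has made 39% of its change in bond order. As an overall figure, on average the three forming and breaking bonds stand at 48% of their change in bond order. On charges, the calculation gives -0.04 e on C9 at the reactant end of the path and -0.19 e on C9 at the transition state.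

Energies: energies are given in electronic energy at ωB97M-V/def2-TZVP//B3LYP-D3(BJ)/def2-SVP in the gas phase, unless something else is named, and a barrier is counted from the minimum at the reactant end of the path. The calculation gives a 62.7 kcal/mol barrier in electronic energy above the minimum at the reactant end of the path at ωB97M-V/def2-TZVP//B3LYP-D3(BJ)/def2-SVP in the gas phase. The step comes with a reaction energy of 49.6 kcal/mol in electronic energy between the minima at the two ends of the path at ωB97M-V/def2-TZVP//B3LYP-D3(BJ)/def2-SVP in the gas phase.

Verdicts, item by item. On the height: the blind forecast of 62.0 kcal/mol for the barrier in electronic energy above the minimum at the reactant end of the path at ωB97M-V/def2-TZVP//B3LYP-D3(BJ)/def2-SVP in the gas phase came out 0.7 kcal/mol too low, which counts as a hit. On the hydrogen's distance to nitrogen: the blind forecast of 1.30 Å for N7-H9 at the transition state came out 0.07 Å too long, which counts as a hit. On the ring bond: the forecast of 2.05 Å for C9-N7 came out 0.22 Å too long. On the look of the saddle point: the blind forecast that the transition state would be late does not hold: this is a central transition state.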